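How high is the barrier for this step, and how much does that number depend on the level of theory?

Look at the drawing: `CO[c:2]1[cH:5][cH:1]o[cH:7]1.FC(F)[CH:3]=[O:8]>>CO[C:2]1=[CH:5][C@H:1]2O[C@@H:7]1[C@@H:3](C(F)F)[O:8]2`. The five-membered ring holds one oxygen, and a methoxy group stands on C2. C2 is bonded to C7 on one side and to C5 on the other, and C7 and C1 are the two carbons bonded to the ring oxygen. C3 of the aldehyde carries a hydrogen and the difluoromethyl group, and it is double-bonded to O8.

Two new bonds form: C7-C3 and C1-O8. C2-C5 rises to a double bond. C7-C2 drops to a single bond, C5-C1 drops to a single bond, and C3-O8 drops to a single bond.

The step drawn here, read from left to right, is a hetero-Diels-Alder reaction of a diene with a heterodienophile.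

The saddle point and the minima on both sides were optimised at B3LYP-D3(BJ)/def2-SVP in the gas phase. At that saddle point the reacting atoms form a ring of six atoms, and its shape is endo. Each other level is a single point on those geometries. Two questions are open. How high is the barrier at each level? And how far does each of those barriers stand from the one at the geometry's own level?

Unless something else is named, barriers are counted from the separated molecules and given in electronic energy, in the gas phase, at B3LYP-D3(BJ)/def2-SVP. For the structures as optimised, the calculation arrives at an 8.0 kcal/mol barrier at B3LYP-D3(BJ)/def2-SVP in the gas phase, in electronic energy, above the separated molecules. One single point yields a 15.0 kcal/mol barrier at B3LYP/def2-SVP//B3LYP-D3(BJ)/def2-SVP in the gas phase, in electronic energy, above the separated molecules. With the next single point the figure is a 7.3 kcal/mol barrier at M06-2X/6-31G(d)//B3LYP-D3(BJ)/def2-SVP in the gas phase, in electronic energy, above the separated molecules. The last single point brings a 9.9 kcal/mol barrier at M06-2X/6-311+G(d,p)//B3LYP-D3(BJ)/def2-SVP in the gas phase, in electronic energy, above the separated molecules.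

Now the reaction energies, level by level. The step as drawn comes to a reaction energy of -6.7 kcal/mol at B3LYP-D3(BJ)/def2-SVP in the gas phase, in electronic energy, between the separate, relaxed molecules of the two sides. Next stands a reaction energy of -0.1 kcal/mol at B3LYP/def2-SVP//B3LYP-D3(BJ)/def2-SVP in the gas phase, in electronic energy, between the separate, relaxed molecules of the two sides. The third figure is a reaction energy of -14.5 kcal/mol at M06-2X/6-31G(d)//B3LYP-D3(BJ)/def2-SVP in the gas phase, in electronic energy, between the separate, relaxed molecules of the two sides. The calculation closes this series with a reaction energy of -10.3 kcal/mol at M06-2X/6-311+G(d,p)//B3LYP-D3(BJ)/def2-SVP in the gas phase, in electronic energy, between the separate, relaxed molecules of the two sides.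

That leaves the second question. Taking the single points in the order above, set against B3LYP-D3(BJ)/def2-SVP, B3LYP/def2-SVP//B3LYP-D3(BJ)/def2-SVP raises the barrier, counted from the separated molecules, by 7.0 kcal/mol; both barriers are in electronic energy in the gas phase. For the next one, set against B3LYP-D3(BJ)/def2-SVP, M06-2X/6-31G(d)//B3LYP-D3(BJ)/def2-SVP moves the barrier, counted from the separated molecules, by 0.7 kcal/mol: the two values count as about the same; both barriers are in electronic energy in the gas phase. And for the last, set against B3LYP-D3(BJ)/def2-SVP, M06-2X/6-311+G(d,p)//B3LYP-D3(BJ)/def2-SVP raises the barrier, counted from the separated molecules, by 1.9 kcal/mol; both barriers are in electronic energy in the gas phase.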